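I read the drawing before anything else. In `C/C=C/C=O` a methyl group sits on one end of the carbon-carbon double bond, and the other end carries the aldehyde group. In `C=C(C)SC` one alkene carbon carries a methyl group and a methylthio group, and the other alkene carbon is a methylene end. With labels, the step reads `C/[CH:6]=[CH:1]/[CH:4]=[O:8].CS[C:7](C)=[CH2:9]>>CS[C@@:7]1(C)[O:8][CH:4]=[CH:1][C@H:6](C)[CH2:9]1`.

Now I trace the bonds. C6 carries the methyl group, and C9 is the methylene end. C7 carries the methyl and methylthio groups, and O8 is the aldehyde oxygen. Two bonds form: C6-C9 and O8-C7. C4-O8 drops to a single bond. C6-C1 drops to a single bond. C9-C7 drops to a single bond. C1-C4 rises to a double bond.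

As drawn, from left to right, this step is a hetero-Diels-Alder reaction of a heterodiene with an alkene.

At the saddle point the reacting atoms form a ring of six atoms, and the shape is endo. That saddle point and the minima on both sides were optimised at B3LYP-D3(BJ)/def2-SVP. I have my questions ready. How high is the barrier at that level? What does the reaction energy come to? How far do both numbers differ at the other levels?

I fix the convention now. What follows is electronic energy at B3LYP-D3(BJ)/def2-SVP in the gas phase, with each barrier counted from the separated molecules, wherever nothing else is named.

The calculation gives an 11.6 kcal/mol barrier at B3LYP-D3(BJ)/def2-SVP in the gas phase, in electronic energy, above the separated molecules. For the whole step there is a -31.0 kcal/mol reaction energy at B3LYP-D3(BJ)/def2-SVP in the gas phase, in electronic energy, between the separate, relaxed molecules of the two sides.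

I take the next level as a single point on the optimised structures. Here the saddle point stands at a 9.6 kcal/mol barrier at PBE0-D3(BJ)/def2-SVP//B3LYP-D3(BJ)/def2-SVP in the gas phase, in electronic energy, above the separated molecules. The whole step comes out with a -39.6 kcal/mol reaction energy at PBE0-D3(BJ)/def2-SVP//B3LYP-D3(BJ)/def2-SVP in the gas phase, in electronic energy, between the separate, relaxed molecules of the two sides. In electronic energy in the gas phase, the change from B3LYP-D3(BJ)/def2-SVP to PBE0-D3(BJ)/def2-SVP//B3LYP-D3(BJ)/def2-SVP lowers the barrier, counted from the separated molecules, by 2.0 kcal/mol.

I note that shift and go on to the next level, again a single point. This calculation arrives at an 18.1 kcal/mol barrier at ωB97X-D/6-311+G(d,p)//B3LYP-D3(BJ)/def2-SVP in the gas phase, in electronic energy, above the separated molecules. The step as a whole has a -29.4 kcal/mol reaction energy at ωB97X-D/6-311+G(d,p)//B3LYP-D3(BJ)/def2-SVP in the gas phase, in electronic energy, between the separate, relaxed molecules of the two sides. In electronic energy in the gas phase, the change from B3LYP-D3(BJ)/def2-SVP to ωB97X-D/6-311+G(d,p)//B3LYP-D3(BJ)/def2-SVP raises the barrier, counted from the separated molecules, by 6.5 kcal/mol.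

One level remains, and it differs from the last one in its basis set. The computed saddle point now lies at a 19.7 kcal/mol barrier at ωB97X-D/def2-TZVP//B3LYP-D3(BJ)/def2-SVP in the gas phase, in electronic energy, above the separated molecules. For the whole step I read a -27.9 kcal/mol reaction energy at ωB97X-D/def2-TZVP//B3LYP-D3(BJ)/def2-SVP in the gas phase, in electronic energy, between the separate, relaxed molecules of the two sides. In electronic energy in the gas phase, the change from B3LYP-D3(BJ)/def2-SVP to ωB97X-D/def2-TZVP//B3LYP-D3(BJ)/def2-SVP raises the barrier, counted from the separated molecules, by 8.1 kcal/mol. Endo and exo go by the alkene's methyl group here, and not by its thioether group.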